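Let us put the reactant on the board and stay with it for a moment, at the end of the path where nothing has yet changed. We have `C[N:6]1C[C@@H:4]1C`, a three-membered ring made of one nitrogen and two carbons. The nitrogen, N6, bears a methyl group. Its ring neighbour C4 bears another methyl group and the hydrogen H4. The remaining ring member is a methylene carbon that plays no part in the bookkeeping.

Now the product, `C[NH+:6]1C[C-:4]1C`. The ring is still there and so are both methyl groups. What differs is where H4 is bonded. It is bonded to N6, which is drawn with a positive formal charge, and C4 is drawn with a negative one. Reading the two drawings against each other, there are two changes. C4-H4 breaks. N6-H4 forms. The hydrogen goes from one ring atom to the ring atom next to it, and the whole reaction is `C[N:6]1C[C@@H:4]1C>>C[NH+:6]1C[C-:4]1C`.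

That leaves us some questions to carry along the path. Where do H4 and its two partners stand near the start of the stretch in which the bonds change, and what is the energy there? Where in that stretch does the transition state lie? How high is the barrier? And how does the picture look beyond the top?

We need two conventions on the board. For energies: unless something else is named, an energy here is an electronic energy at B3LYP-D3(BJ)/def2-SVP in the gas phase, and a barrier is counted from the minimum at the reactant end of the path. For the bonds: by bond order is meant the Wiberg bond order in the IAO basis, by charge the IAO charge.

We begin near the start of the stretch and look at H4 between its two partners, the carbon it is drawn on and the nitrogen it is going to. In the calculation, at 6% of the stretch of the path in which the bonds change the electronic energy at B3LYP-D3(BJ)/def2-SVP in the gas phase is 59.3 kcal/mol above the minimum at the reactant end of the path, with N6-H4 at 1.64 Å (bond order 0.08), C4-H4 at 1.13 Å (0.86).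

Next we ask about the shape of the profile and the place of the top. On the shape, the path has a single stage. As for the top, the transition state comes at 52% of the stretch of the path in which the bonds change. Taking the two bonds as the measure, judged by how far the bond changes have come, the transition state is central.

For each bond we can also mark where it crosses its midpoint. For the bond to carbon, C4-H4 is half changed at 46% of the stretch of the path in which the bonds change. For the bond to nitrogen, N6-H4 is half changed at 48% of that stretch.

Now we walk past the top and look again at the same three atoms, asking how H4 stands between C4 and N6 on the product side. The computed path shows that at 73% of the stretch of the path in which the bonds change the electronic energy at B3LYP-D3(BJ)/def2-SVP in the gas phase is 75.3 kcal/mol above the minimum at the reactant end of the path, with N6-H4 at 1.08 Å (bond order 0.69), C4-H4 at 1.52 Å (0.22).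

What remains is the height itself. The path's own top corresponds to a 77.4 kcal/mol barrier in electronic energy above the minimum at the reactant end of the path at B3LYP-D3(BJ)/def2-SVP in the gas phase. A single-point energy on the same geometries returns a 75.5 kcal/mol barrier in electronic energy above the minimum at the reactant end of the path at ωB97M-V/def2-TZVP//B3LYP-D3(BJ)/def2-SVP in the gas phase.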